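`CC[C:9](=[O:8])/[CH:3]=[C:1](/C)[O:4][C:6](=O)OC(C)C`

An ethyl group sits on C9 and a methyl group on C1 in the reaction `CC[C:9](=[O:8])/[CH:3]=[C:1](/C)[O:4][C:6](=O)OC(C)C>>CC/[C:9]([O:8][C:6](=O)OC(C)C)=[CH:3]/[C:1](C)=[O:4]`. As drawn, from left to right, this step is a 1,5-shift of an acyl group between the two oxygens of an enol ester of a 1,3-dicarbonyl compound. In the reactant, C9 is a ketone carbon: it carries the ethyl group, a double bond to O8 and a single bond to C3. C3 lies between C9 and C1, bears one hydrogen and is doubly bonded to C1. C1 carries the methyl group and a single bond to O4, and O4 links it to C6. Counted from one reacting oxygen to the other, the chain O8, C9, C3, C1, O4 has five atoms, and C6 hangs on its O4 end. C6 is the carbonyl carbon of a carbonate: besides O4 it holds a doubly bonded oxygen and a singly bonded oxygen that carries an isopropyl group. The isopropyl group and both of these oxygens keep their bonds in the step. Both molecules are neutral open chains, with no ring as drawn. At C6 one oxygen partner is exchanged for the other: the new bond O8-C6 forms and O4-C6 breaks. Along the chain, O8-C9 drops to a single bond and C9-C3 rises to a double bond; C3-C1 drops to a single bond and C1-O4 rises to a double bond. In the product `CC/[C:9](=[CH:3]/[C:1](C)=[O:4])[O:8][C:6](=O)OC(C)C`, C9 now bears the carbonate through O8 and a double bond to C3, and C1 is a ketone carbon with the methyl group. The ends of the chain carry different alkyl groups, ethyl on C9 and methyl on C1, so reactant and product are two different isomers. Gas phase, electronic energies, barriers from the reactant at its lowest located minimum; the geometries come from B3LYP-D3(BJ)/def2-SVP. 18.0 kcal/mol at B3LYP-D3(BJ)/def2-SVP, 20.3 kcal/mol at ωB97M-V/def2-TZVP: this step's barrier moves by +2.3 kcal/mol between the two. That move has a median of +1.8 kcal/mol in its class (160 steps computed alike) and runs from +1.0 kcal/mol to +2.9 kcal/mol in eight of ten: this step lies inside that span. What to allow for on a next step of this class computed alike: 1.1 kcal/mol around the barrier at B3LYP-D3(BJ)/def2-SVP with the class's median added, as in eight of ten or more of these steps. On this step itself 18.0 kcal/mol with the median added gives 19.8 kcal/mol, 0.5 kcal/mol from the 20.3 kcal/mol at ωB97M-V/def2-TZVP: within that allowance.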